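In `O=[C:4]1[C@H:9]2[C:11](c3ccccc3)=[CH:7][C@@H:2]([O:10]1)[C:8](Cl)=[CH:6]2>>O=[C:4]=[O:10].Cl[c:8]1[cH:2][cH:7][c:11](-c2ccccc2)[cH:9][cH:6]1`, the reacting carbons C9 and C2 each carry one hydrogen; C9 is bonded to C11, which bears a phenyl group, and C2 is bonded to C8, which bears a chlorine atom. The step drawn here, read from left to right, is a retro-Diels-Alder loss of carbon dioxide from the bicyclic adduct of a 2-pyrone and an alkyne. The reactant `O=[C:4]1[O:10][C@@H:2]2[CH:7]=[C:11](c3ccccc3)[C@H:9]1[CH:6]=[C:8]2Cl` is a bridged lactone with C9 and C2 as its bridgeheads, linked by three bridges of two atoms each. One bridge is the ester unit, with the carbonyl carbon C4 attached to C9 and the ring oxygen O10 attached to C2. The second bridge is the C11-C7 double bond, with C7 attached to C2. The third is the C6-C8 double bond, with C6 attached to C9. C7 and C6 each carry one hydrogen. Two molecules stand on the product side. The first, `O=[C:4]=[O:10]`, is carbon dioxide, made up of C4, O10 and the former carbonyl oxygen. The second, `Cl[c:8]1[cH:2][cH:7][c:11](-c2ccccc2)[cH:9][cH:6]1`, is a chlorobiphenyl. Its central benzene ring consists of the six carbons C9, C11, C7, C2, C8 and C6, and the chlorine atom and the phenyl group stand para to each other on it. Two bonds break, C9-C4 and C2-O10, and each of them joins a bridgehead to the ester unit. O10-C4 rises to a double bond. The product side contains no bond between atoms that are unbonded in the reactant. Both levels are run on one set of geometries, from B3LYP-D3(BJ)/def2-SVP; all energies are electronic energies in the gas phase; by reaction energy is meant the difference between the separate, relaxed molecules of the two sides. This step's reaction energy reads -46.8 kcal/mol at M06-2X/def2-TZVP and -44.3 kcal/mol at ωB97M-V/def2-TZVP: the reaction energy shifts by +2.5 kcal/mol. For this class (367 counted steps), the shift has a median of +2.7 kcal/mol, eight of ten from +2.4 kcal/mol to +3.2 kcal/mol; among those counted, this step lies inside that span. Given a further step of the class, add 2.7 kcal/mol to its reaction energy at M06-2X/def2-TZVP to estimate the one at ωB97M-V/def2-TZVP, allowing 0.5 kcal/mol, that span's farthest reach from its median; such a margin covers the move from one level to the other and says nothing of the error left at the second. This step by the rule: -46.8 kcal/mol plus 2.7 kcal/mol comes to -44.1 kcal/mol; the value computed at ωB97M-V/def2-TZVP is -44.3 kcal/mol, a gap of 0.2 kcal/mol, inside the margin.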